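A forecaster of this step could see the two structures, the bonds that change and the method of the calculation, and it could see none of the computed numbers. The step as drawn is `C[N+:2](=[CH2:9])[N-:3]C(=O)C(F)(F)F.COC(=O)[CH:1]=[CH2:5]>>COC(=O)[C@H:1]1[CH2:9][N:2](C)[N:3](C(=O)C(F)(F)F)[CH2:5]1`. The step drawn here, read from left to right, is a 1,3-dipolar cycloaddition of an azomethine imine to an alkene. Partner A is `[CH2:9]=[N+:2](C)[N-:3]C(=O)C(F)(F)F`, which bears N2, N3 and C9, and partner B is `[CH2:5]=[CH:1]C(=O)OC`, which bears C1 and C5. In partner A, N2 carries a methyl group and a formal positive charge and is doubly bonded to the methylene carbon C9, while N3, its neighbour, carries a formal negative charge and a trifluoroacetyl group. In partner B, C1 bears the ester group and is doubly bonded to the terminal carbon C5. In the step C9-C1 and N3-C5 form, and C9-N2 and C1-C5 each drop to a single bond. No bond to the trifluoroacetyl group, the ester group or the methyl group forms or breaks as drawn. The product is a five-membered ring with two neighbouring nitrogen atoms. Its ester group stands on C1, which lies between C9 and C5.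

The forecaster reasoned that C5 would be the electrophilic end of partner B, since a partial negative charge on C1 should be stabilised by the ester group. It reasoned that N3 would bring a lone pair to the new bond, though the trifluoroacetyl group should temper its nucleophilicity. The forecaster judged that N3 and C5 would form the matched pair of nucleophile and electrophile. It expected N3-C5 to be the shorter of the two contacts at the transition state and C9-C1 to be the longer, since the methylene end of the dipole should be less polarized. The forecaster argued that both partners should be reactive. It expected an entropic penalty on top of the electronic barrier, since the two partners would have to enter a tightly organized array. The forecaster pictured a central transition state.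

The calculation locates an endo transition state, in which the ester carbonyl group is s-cis to the reacting C1-C5 double bond, with a single imaginary frequency of 355i cm-1. The optimised structure has a C9-C1 distance of 2.22 Å at the transition state. The forecast of 2.38 Å for C9-C1 is 0.16 Å longer than the calculated value. At the other terminus of partner A the geometry shows an N3-C5 distance of 2.17 Å. The forecast of 2.12 Å for N3-C5 is 0.05 Å shorter than the calculated value and counts as a hit. The same two contacts reappear with a C9-C1 distance of 1.56 Å at the product end of the path and an N3-C5 distance of 1.48 Å.

Energies enter next: unless something else is named, an energy here is a free energy (low modes after Grimme, 1 atm) at ωB97M-V/def2-TZVP on geometries from B3LYP-D3(BJ)/def2-SVP in the gas phase and a barrier is counted from the complex of the two partners. The climb to the saddle point comes out as a barrier of 16.4 kcal/mol at ωB97M-V/def2-TZVP//B3LYP-D3(BJ)/def2-SVP in the gas phase, in free energy (low modes after Grimme, 1 atm), above the complex of the two partners. The blind forecast of 17.5 kcal/mol for the barrier in free energy (low modes after Grimme, 1 atm) above the complex of the two partners at ωB97M-V/def2-TZVP//B3LYP-D3(BJ)/def2-SVP in the gas phase lies 1.1 kcal/mol over the calculated value and counts as a hit. The path then runs on to a reaction energy of -28.6 kcal/mol at ωB97M-V/def2-TZVP//B3LYP-D3(BJ)/def2-SVP in the gas phase, in free energy (low modes after Grimme, 1 atm), between the minima at the two ends of the path.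

On the orbital side, the gap from the HOMO of partner A to the LUMO of partner B at B3LYP-D3(BJ)/def2-SVP, 5.5 eV, and the gap from the HOMO of partner B to the LUMO of partner A at B3LYP-D3(BJ)/def2-SVP, 5.4 eV, are about the same. The electronic description comes next: the bond orders are of Wiberg's kind, in the IAO basis and the charges are IAO charges, at B3LYP-D3(BJ)/def2-SVP. The bond order of C9-C1 at the transition state, 0.35, and that of N3-C5, 0.35, are about the same. The two drawn double bonds stand at a C9-N2 bond order of 1.41 at the transition state and a C1-C5 bond order of 1.47. Across the two partners, partner A has given up 0.06 e of charge at the transition state, and partner B has taken up 0.06 e of charge at the transition state. In the imaginary mode, C9-C1 makes up 63% of the stretching of the two forming bonds in the imaginary mode, and N3-C5 makes up 37% of the stretching of the two forming bonds in the imaginary mode. Along the path the bonds change in one stage. The two forming bonds have made 36% of their change in bond order on average at the transition state. The blind forecast that the transition state would be central does not hold: the transition state is early.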